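Student: How high is the barrier of this step, and what does that number mean? OrbMol v2, a neural network potential, gave the structures and energies.

Tutor: Begin with what stands on the reacting atoms in the step as drawn: `Fc1ccc(/[N:2]=[CH:10]/c2cc3ccsc3s2)cc1.O=[C:8]([C@@H]1CCC[N:3]1[C:6]1=[CH:5]CCCC1)[OH:7]>>O=[C:8]([C@@H]1CCC/[N+:3]1=[C:6]1\CCCC[C@@H:5]1[C@H:10](c1cc2ccsc2s1)[NH:2]c1ccc(F)cc1)[O-:7]`. In the substrate, N2 carries a fluorophenyl ring. C10 is joined to N2 by a double bond and carries a fused ring system with two sulfur atoms. In the cyclohexanone proline enamine, C5 is a ring carbon bearing one hydrogen, joined by a double bond to C6. C6 bears N3, the nitrogen of the proline ring, and the carbon next to N3 bears the acid group with C8, O7 and H7. Two bonds form, C10-C5 and N2-H7, and H7-O7 breaks. C6-C5 drops to a single bond, N3-C6 rises to a double bond, and N2-C10 drops to a single bond. The product carries a formal positive charge on N3 and a formal negative charge on O7.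

This is an addition of a proline enamine to an imine.

The forecaster reasoned that the proton should move while the carbon-carbon bond forms, in one compact cyclic arrangement. The forecaster expected the two molecules to bind each other through the acid and the flat ring system. It reasoned that the climb from that bound pair should be real because charge separates. The forecaster concluded that the electronic barrier above the separated molecules should be positive.

For the reaction energy, the forecaster reasoned that the new sigma bonds should make neutral products clearly favourable. It expected the charge separation in the product to cost a good deal. It also expected a contact between the hydrogen on N2 and O7 to recover part of that cost. The forecaster concluded that the reaction should release energy on balance.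

To put energies on all this, note that numbers mean electronic energy, gas phase, with barriers from the separated molecules, save where noted. The saddle point stands at a barrier of 2.4 kcal/mol above the separated molecules, in electronic energy. Only one starting conformer was followed. The blind forecast of 4.0 kcal/mol for the barrier in electronic energy above the separated molecules turned out 1.6 kcal/mol too high, which counts as a hit. One correction fitted to DFT is in the numbers, the saddle point lowered by three tenths of a kcal/mol.

Next come the other kinds of energy. Going from electronic energy to free energy (Grimme, 1 atm) raises the barrier, counted from the separated molecules, by 17.5 kcal/mol. That places the saddle point at a barrier of 19.9 kcal/mol above the separated molecules, in free energy (Grimme, 1 atm). The standard state of a free energy is the reference concentration, or for a gas the reference pressure, at which each species is counted. Changing that reference gives a barrier of 18.0 kcal/mol above the separated molecules, in free energy (Grimme, 1 M).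

The other question is where the count begins. The two molecules can be counted apart, or as the pair they form. Counted from the complex of the two partners the barrier in electronic energy is 13.0 kcal/mol higher than counted from the separated molecules. The calculation finds a barrier of 15.4 kcal/mol above the complex of the two partners, in electronic energy. The free-energy figure is a barrier of 17.9 kcal/mol above the complex of the two partners, in free energy (Grimme, 1 atm).

Now the product side. The step has a reaction energy of -0.7 kcal/mol between the minima at the two ends of the path, in electronic energy. It also has a reaction energy of -13.8 kcal/mol between the separate, relaxed molecules of the two sides, in electronic energy. The blind forecast of -10.0 kcal/mol for the reaction energy in electronic energy between the separate, relaxed molecules of the two sides turned out 3.8 kcal/mol too high. The potential was trained on ωB97M-V/def2-TZVPD.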